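`CC[C:1]#[N+:3][O-:9].CS(=O)(=O)/[CH:5]=[CH:4]/C`

An ethyl group sits on C1 of `CC[C:1]#[N+:3][O-:9]`, N3 stands next to C1, and O9 closes that chain at the other end. In `CS(=O)(=O)/[CH:5]=[CH:4]/C` the methylsulfonyl group sits on C5 and a methyl group sits on C4. Each of these two alkene carbons also carries one hydrogen. The product side is `CC[C:1]1=[N:3][O:9][C@@H:5](S(C)(=O)=O)[C@@H:4]1C`.

As drawn, from left to right, this step is a 1,3-dipolar cycloaddition of a nitrile oxide to an alkene.

Two bonds form, C1-C4 and O9-C5, while C1-N3 drops to a double bond and C4-C5 drops to a single bond. The ring of the product holds five atoms: C1, N3, O9, C5 and C4. In that ring the sulfonyl-bearing C5 is bonded to O9, and the methyl-bearing C4 is bonded to C1.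

The forecaster reasoned that the sulfonyl group would lower the vacant orbital of the alkene and speed the reaction. It expected the methyl group on C4 to cancel part of that gain. The forecaster judged the ethyl group to be small and electronically neutral. It reasoned that two pi bonds would be traded for two new single bonds. It reasoned that the dipole would lose its separated charges. It expected an exothermic step.

Unless something else is named, barriers are counted from the separated molecules and given in electronic energy, in the gas phase, at ωB97M-V/def2-TZVP//B3LYP-D3(BJ)/def2-SVP. The calculation gives a barrier of 12.0 kcal/mol at ωB97M-V/def2-TZVP//B3LYP-D3(BJ)/def2-SVP in the gas phase, in electronic energy, above the separated molecules. The blind forecast of 13.0 kcal/mol for the barrier in electronic energy above the separated molecules at ωB97M-V/def2-TZVP//B3LYP-D3(BJ)/def2-SVP in the gas phase proved 1.0 kcal/mol too high, which counts as a hit.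

Zero-point energy is the vibrational energy that a molecule keeps even at absolute zero. Counting it, the climb stands at a barrier of 13.0 kcal/mol at ωB97M-V/def2-TZVP//B3LYP-D3(BJ)/def2-SVP in the gas phase, in electronic energy with zero-point energy, above the separated molecules. Enthalpy brings a barrier of 12.4 kcal/mol at ωB97M-V/def2-TZVP//B3LYP-D3(BJ)/def2-SVP in the gas phase, in enthalpy, above the separated molecules. In free energy the step shows a barrier of 26.1 kcal/mol at ωB97M-V/def2-TZVP//B3LYP-D3(BJ)/def2-SVP in the gas phase, in free energy (harmonic, 1 atm), above the separated molecules. Grimme's treatment of the low modes gives a barrier of 26.9 kcal/mol at ωB97M-V/def2-TZVP//B3LYP-D3(BJ)/def2-SVP in the gas phase, in free energy (low modes after Grimme, 1 atm), above the separated molecules. The change of standard state gives a barrier of 24.2 kcal/mol at ωB97M-V/def2-TZVP//B3LYP-D3(BJ)/def2-SVP in the gas phase, in free energy (harmonic, 1 M), above the separated molecules. With both treatments in place the figure is a barrier of 25.0 kcal/mol at ωB97M-V/def2-TZVP//B3LYP-D3(BJ)/def2-SVP in the gas phase, in free energy (low modes after Grimme, 1 M), above the separated molecules.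

Now hold the structures fixed and change the method. One set of structures, the saddle point and the minima on both sides as optimised at B3LYP-D3(BJ)/def2-SVP, gives a barrier in electronic energy above the separated molecules in the gas phase of 5.8 kcal/mol at B3LYP-D3(BJ)/def2-SVP, 10.4 kcal/mol at B3LYP-D3(BJ)/def2-TZVP, 6.2 kcal/mol at PBE0-D3(BJ)/def2-SVP, 10.1 kcal/mol at PBE0-D3(BJ)/def2-TZVP and 12.0 kcal/mol at ωB97M-V/def2-TZVP. Changing the basis set alone, going from B3LYP-D3(BJ)/def2-SVP to B3LYP-D3(BJ)/def2-TZVP//B3LYP-D3(BJ)/def2-SVP, in electronic energy in the gas phase, raises the barrier, counted from the separated molecules, by 4.6 kcal/mol. Changing the functional alone, going from B3LYP-D3(BJ)/def2-SVP to PBE0-D3(BJ)/def2-SVP//B3LYP-D3(BJ)/def2-SVP, in electronic energy in the gas phase, moves the barrier, counted from the separated molecules, by 0.4 kcal/mol: the two values count as about the same. Changing both, going from B3LYP-D3(BJ)/def2-SVP to PBE0-D3(BJ)/def2-TZVP//B3LYP-D3(BJ)/def2-SVP, in electronic energy in the gas phase, raises the barrier, counted from the separated molecules, by 4.3 kcal/mol.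

Solvent comes last: at B3LYP-D3(BJ)/def2-SVP, in electronic energy, a conductor-like polarizable continuum model of acetonitrile in place of the gas phase raises the barrier, counted from the separated molecules, by 3.9 kcal/mol, and at B3LYP-D3(BJ)/def2-SVP, in electronic energy, the SMD (solvation model based on density) continuum model of acetonitrile in place of the gas phase raises the barrier, counted from the separated molecules, by 3.7 kcal/mol. The other solvent on hand comes in two models as well: at B3LYP-D3(BJ)/def2-SVP, in electronic energy, a conductor-like polarizable continuum model of toluene in place of the gas phase raises the barrier, counted from the separated molecules, by 2.0 kcal/mol, and at B3LYP-D3(BJ)/def2-SVP, in electronic energy, the SMD (solvation model based on density) continuum model of toluene in place of the gas phase raises the barrier, counted from the separated molecules, by 3.0 kcal/mol.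

The step has a reaction energy of -40.8 kcal/mol at ωB97M-V/def2-TZVP//B3LYP-D3(BJ)/def2-SVP in the gas phase, in electronic energy, between the minima at the two ends of the path. The path also shows a reaction energy of -33.5 kcal/mol at B3LYP-D3(BJ)/def2-SVP in the gas phase, in electronic energy, between the minima at the two ends of the path. The separate molecules give a reaction energy of -49.6 kcal/mol at ωB97M-V/def2-TZVP//B3LYP-D3(BJ)/def2-SVP in the gas phase, in electronic energy, between the separate, relaxed molecules of the two sides. The blind forecast of -45.0 kcal/mol for the reaction energy in electronic energy between the separate, relaxed molecules of the two sides at ωB97M-V/def2-TZVP//B3LYP-D3(BJ)/def2-SVP in the gas phase proved 4.6 kcal/mol too high.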